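How many numbers can "the barrier" of one saddle point be, and which one do I quote for this step?

Let us read the bonds off the drawing, `C[SiH:2](C)[C:1](c1ccc(C(F)(F)F)cc1)=[O:4]>>C[SiH:2](C)[O:4][C:1]c1ccc(C(F)(F)F)cc1`: Si2-O4 forms and Si2-C1 breaks. C1-O4 is drawn double on the left, and it drops to a single bond. Si2 carries two methyl groups and a hydrogen on both sides. C1 carries a benzene ring with a trifluoromethyl group in the para position, and on the right it is bonded to that ring and O4 alone.

The step drawn here, read from left to right, is a 1,2-shift of silicon from carbon to oxygen in an acylsilane.

Now your question splits into smaller ones. How high is the saddle point between these two ends? From which structure do we count? Does the number move when the level of theory changes, or when a continuum solvent enters? And where does the step end up?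

We need a convention before any energy: energies are given in electronic energy at ωB97M-V/def2-TZVP//B3LYP-D3(BJ)/def2-SVP in the gas phase, unless something else is named, and a barrier is counted from the reactant at its lowest located minimum. Our reference number is then a barrier in electronic energy above the reactant at its lowest located minimum at ωB97M-V/def2-TZVP//B3LYP-D3(BJ)/def2-SVP in the gas phase that comes to 29.7 kcal/mol.

Next comes the starting point. The path has a minimum of its own at its reactant end, and that is a second zero. Take that starting point, and the same saddle point carries a barrier in electronic energy above the minimum at the reactant end of the path at ωB97M-V/def2-TZVP//B3LYP-D3(BJ)/def2-SVP in the gas phase that comes to 29.5 kcal/mol.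

Now hold the structures fixed and change only the level. One set of structures, the saddle point and the minima on both sides as optimised at B3LYP-D3(BJ)/def2-SVP, gives a barrier in electronic energy above the reactant at its lowest located minimum in the gas phase of 36.6 kcal/mol at B3LYP-D3(BJ)/def2-SVP, 32.3 kcal/mol at PBE0-D3(BJ)/def2-TZVP, 36.4 kcal/mol at ωB97X-D/6-311+G(d,p) and 29.7 kcal/mol at ωB97M-V/def2-TZVP. Let us take the shifts one at a time, each against the level of the geometry itself. For the first pair, in electronic energy in the gas phase, the change from B3LYP-D3(BJ)/def2-SVP to PBE0-D3(BJ)/def2-TZVP//B3LYP-D3(BJ)/def2-SVP lowers the barrier, counted from the reactant at its lowest located minimum, by 4.3 kcal/mol. For the second pair, in electronic energy in the gas phase, the change from B3LYP-D3(BJ)/def2-SVP to ωB97X-D/6-311+G(d,p)//B3LYP-D3(BJ)/def2-SVP moves the barrier, counted from the reactant at its lowest located minimum, by 0.2 kcal/mol, which counts as about the same.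

Last comes the medium, with two solvents and two continuum models for each. For the first solvent, at B3LYP-D3(BJ)/def2-SVP, in electronic energy, a conductor-like polarizable continuum model of acetonitrile in place of the gas phase raises the barrier, counted from the reactant at its lowest located minimum, by 1.3 kcal/mol. With its other model, at B3LYP-D3(BJ)/def2-SVP, in electronic energy, the SMD (solvation model based on density) continuum model of acetonitrile in place of the gas phase moves the barrier, counted from the reactant at its lowest located minimum, by 0.9 kcal/mol, which counts as about the same. For the second solvent, at B3LYP-D3(BJ)/def2-SVP, in electronic energy, a conductor-like polarizable continuum model of toluene in place of the gas phase moves the barrier, counted from the reactant at its lowest located minimum, by 0.7 kcal/mol, which counts as about the same. With its other model, at B3LYP-D3(BJ)/def2-SVP, in electronic energy, the SMD (solvation model based on density) continuum model of toluene in place of the gas phase moves the barrier, counted from the reactant at its lowest located minimum, by 0.5 kcal/mol, which counts as about the same.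

So where does the step lead? The step has a 23.9 kcal/mol reaction energy in electronic energy between the minima at the two ends of the path at ωB97M-V/def2-TZVP//B3LYP-D3(BJ)/def2-SVP in the gas phase. It also has a 30.6 kcal/mol reaction energy in electronic energy between the minima at the two ends of the path at B3LYP-D3(BJ)/def2-SVP in the gas phase.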